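When I pick up a drawing like this, I look at what sits on the atoms that have to react. The nitrogen chain in `C/[N:7]=[N+:5](\C)[N-:1]c1cccc(Cl)c1` has three atoms. N7 at one end carries a methyl group and is drawn double-bonded to N5, the middle nitrogen. N5 carries a methyl group of its own and the formal plus charge. N1 at the other end carries the formal minus charge and a phenyl ring with a chlorine in the meta position. The partner, `[CH:8]#[CH:6]`, has nothing but hydrogen on C8 and on C6.

As drawn, the reaction is `C/[N:7]=[N+:5](\C)[N-:1]c1cccc(Cl)c1.[CH:8]#[CH:6]>>C[N:7]1[N:5](C)[N:1](c2cccc(Cl)c2)[CH:6]=[CH:8]1`. The step drawn here, read from left to right, is a 1,3-dipolar cycloaddition of an azimine to an alkyne.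

Two bonds form, N7-C8 and N1-C6. N7-N5 drops to a single bond, and C8-C6 is drawn triple on the left and double on the right. The product has a ring of five atoms. That ring runs N7, N5, N1, C6, C8 and back to N7, and the formal charges of the chain are gone from the drawing. The methyl groups stay on N7 and N5, and the aryl ring stays on N1. The drawing leaves open how high the climb is and where the transition state lies.

To put numbers on this: unless something else is named, an energy here is an electronic energy at B3LYP-D3(BJ)/def2-SVP in the gas phase, and a barrier is counted from the complex of the two partners. The bond orders are of Wiberg's kind, in the IAO basis.

Look at the gaps N7-C8 and N1-C6. 4% into the stretch of the path in which the bonds change, the electronic energy at B3LYP-D3(BJ)/def2-SVP in the gas phase stands at 8.7 kcal/mol above the complex of the two partners; N7-C8 is 2.58 Å long (bond order 0.07), N1-C6 is 2.55 Å long (0.07).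

Where does the transition state lie on this path? The transition state comes at 42% of the stretch of the path in which the bonds change. Which lengths do N7-C8 and N1-C6 have at that point? 42% into the stretch of the path in which the bonds change, the electronic energy at B3LYP-D3(BJ)/def2-SVP in the gas phase stands at 15.6 kcal/mol above the complex of the two partners; N7-C8 is 2.11 Å long (bond order 0.35), N1-C6 is 2.19 Å long (0.31). How far have the bond changes come there? Judged by how far the bond changes have come, the transition state is early. How high is the climb to that transition state? The calculation arrives at a barrier in electronic energy above the complex of the two partners at B3LYP-D3(BJ)/def2-SVP in the gas phase that comes to 15.6 kcal/mol. Right beside it stands a barrier in electronic energy above the complex of the two partners at ωB97M-V/def2-TZVP//B3LYP-D3(BJ)/def2-SVP in the gas phase that comes to 18.9 kcal/mol.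

The path runs in one stage. The atoms to watch on the far side of the pass are again N7, C8, N1 and C6. 98% into the stretch of the path in which the bonds change, the electronic energy at B3LYP-D3(BJ)/def2-SVP in the gas phase stands at 34.4 kcal/mol below the complex of the two partners; N7-C8 is 1.46 Å long (bond order 1.06), N1-C6 is 1.61 Å long (0.94). At 98% of that stretch the path is not yet at its end: the energy there lies 19.3 kcal/mol above the minimum at the product end of the path. The step has a -53.7 kcal/mol reaction energy in electronic energy between the minima at the two ends of the path at B3LYP-D3(BJ)/def2-SVP in the gas phase.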